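A methoxycarbonylmethyl chain on nitrogen and a methoxymethyl group on an alkyne carbon are the groups that stand beside the reacting atoms in `COC(=O)C[N+:4](=[CH2:7])[O-:1].COC[C:8]#[CH:5]>>COC[C:8]1=[CH:5][CH2:7][N:4](CC(=O)OC)[O:1]1`. As drawn, from left to right, this step is a 1,3-dipolar cycloaddition of a nitrone to an alkyne.

In the nitrone `COC(=O)C[N+:4](=[CH2:7])[O-:1]`, N4 carries a formal positive charge and three substituents: O1, which carries the formal negative charge; the methylene carbon C7, joined to N4 by a double bond; and a methylene group that links N4 to the methyl ester. The ester carbonyl carbon stands one carbon away from N4, and the ester group keeps all its bonds as drawn. The second molecule, `COC[C:8]#[CH:5]`, is a terminal alkyne: C5 bears one hydrogen, and C8 bears a methylene group that carries a methoxy group. The reacting ends of the nitrone are C7 and O1, and those of the alkyne are C5 and C8. Two bonds form, C7-C5 and O1-C8, so the methylene end of the nitrone meets the hydrogen-bearing alkyne carbon, and the oxygen meets the carbon with the ether side chain. C7-N4 drops to a single bond, and C5-C8 drops from a triple to a double bond. The drawn product `COC[C:8]1=[CH:5][CH2:7][N:4](CC(=O)OC)[O:1]1` is neutral, and what is new in it is a five-membered ring. In that ring C7 is a methylene carbon, C5 is an alkene carbon that keeps its hydrogen, C8 bears O1 and the methoxymethyl group, and N4 keeps the ester chain.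

Electronic energies in the gas phase, barriers from the complex of the two partners; both levels on geometries from B3LYP-D3(BJ)/def2-SVP. From the separated molecules this step's barrier at B3LYP-D3(BJ)/def2-SVP reads 1.6 kcal/mol; they first bind to a complex 10.2 kcal/mol below them, and from that complex the barriers here are counted. The depth of the complex is no sharp number here: in a double-zeta basis close partners borrow each other's basis functions, and that lowers both the complex and the transition state by a few kcal/mol against the separated molecules. Between B3LYP-D3(BJ)/def2-SVP and B3LYP-D3(BJ)/def2-TZVP this step's barrier moves by +2.4 kcal/mol: from 11.8 kcal/mol to 14.2 kcal/mol. Its class, 230 steps computed alike, has a median of +2.1 kcal/mol for that change, with eight of ten from +1.3 kcal/mol to +2.6 kcal/mol: this step lies inside that span. Add the class's median to a barrier at B3LYP-D3(BJ)/def2-SVP: in eight of ten or more of these steps the sum lay within 0.8 kcal/mol of the barrier at B3LYP-D3(BJ)/def2-TZVP; on a next step of the class allow for as much. For this step too the sum came within the allowance: 13.9 kcal/mol, 0.3 kcal/mol from its barrier at B3LYP-D3(BJ)/def2-TZVP; with nothing added the two barriers lie 2.4 kcal/mol apart; this step is itself among the 230 steps counted.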